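`O=[C:6]=[CH:7]/[CH:1]=[CH:2]\[CH:5]=[CH:4]\C1OCCO1`

The question: what is the barrier of the step below, and what number does it take in each way of quoting it? In the open-chain reactant, C6 is the ketene carbon, doubly bonded to oxygen and to C7. The chain runs on through C1, C2 and C5 to C4, and each of these carbons carries one hydrogen. C4 also carries a five-membered ring with two oxygens, attached through the carbon that stands between them. The step as drawn is `O=[C:6]=[CH:7]/[CH:1]=[CH:2]\[CH:5]=[CH:4]\C1OCCO1>>O=[C:6]1[CH:7]=[CH:1][CH:2]=[CH:5][C@H:4]1C1OCCO1`. C6-C4 is the new bond. In the same step, C7-C1 rises to a double bond, C2-C5 rises to a double bond, C6-C7 drops to a single bond, C1-C2 drops to a single bond and C5-C4 drops to a single bond. The step drawn here, read from left to right, is a six-electron ring closure of a dienylketene to a cyclohexa-2,4-dienone.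

How high is the barrier? Does its number move on the way from bare electronic energy to free energy? Does it move with the level of theory? Unless something else is named, an energy here is an electronic energy at ωB97M-V/def2-TZVP on geometries from B3LYP-D3(BJ)/def2-SVP in the gas phase, and a barrier is counted from the minimum at the reactant end of the path. For the step drawn, the calculation finds a barrier in electronic energy above the minimum at the reactant end of the path at ωB97M-V/def2-TZVP//B3LYP-D3(BJ)/def2-SVP in the gas phase that comes to 9.3 kcal/mol.

The first correction to the bare electronic energy is the zero-point term, and the calculation has a barrier in electronic energy with zero-point energy above the minimum at the reactant end of the path at ωB97M-V/def2-TZVP//B3LYP-D3(BJ)/def2-SVP in the gas phase that comes to 9.3 kcal/mol. Thermal terms come next, giving a barrier in enthalpy above the minimum at the reactant end of the path at ωB97M-V/def2-TZVP//B3LYP-D3(BJ)/def2-SVP in the gas phase that comes to 8.5 kcal/mol. Free energy is the next kind, and the harmonic treatment yields a barrier in free energy (harmonic, 1 atm) above the minimum at the reactant end of the path at ωB97M-V/def2-TZVP//B3LYP-D3(BJ)/def2-SVP in the gas phase that comes to 11.0 kcal/mol. On the geometries' own level, going from electronic energy to free energy (harmonic, 1 atm) at B3LYP-D3(BJ)/def2-SVP in the gas phase raises the barrier, counted from the minimum at the reactant end of the path, by 1.6 kcal/mol. The treatment of low modes after Grimme places each vibration's entropy between that of a harmonic oscillator and that of a free rotor, closer to the rotor the softer the vibration, and leaves zero-point energy and enthalpy harmonic. With that treatment, the step has a barrier in free energy (low modes after Grimme, 1 atm) above the minimum at the reactant end of the path at ωB97M-V/def2-TZVP//B3LYP-D3(BJ)/def2-SVP in the gas phase that comes to 10.3 kcal/mol. The standard state is the last variable of this kind. The harmonic treatment then yields a barrier in free energy (harmonic, 1 M) above the minimum at the reactant end of the path at ωB97M-V/def2-TZVP//B3LYP-D3(BJ)/def2-SVP in the gas phase that comes to 11.0 kcal/mol. With the low modes treated after Grimme, the calculation has a barrier in free energy (low modes after Grimme, 1 M) above the minimum at the reactant end of the path at ωB97M-V/def2-TZVP//B3LYP-D3(BJ)/def2-SVP in the gas phase that comes to 10.3 kcal/mol.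

What happens when the geometries stay and the level of theory changes? Keeping the structures of the saddle point and of the minima on both sides as B3LYP-D3(BJ)/def2-SVP gave them, the barrier in electronic energy above the minimum at the reactant end of the path in the gas phase is 5.9 kcal/mol at B3LYP-D3(BJ)/def2-SVP, 6.9 kcal/mol at B3LYP/6-31G(d), 5.9 kcal/mol at PBE0-D3(BJ)/def2-TZVP, 8.8 kcal/mol at ωB97X-D/def2-SVP and 9.3 kcal/mol at ωB97M-V/def2-TZVP. Each of these can be set against the level of the geometries themselves. In electronic energy in the gas phase, the change from B3LYP-D3(BJ)/def2-SVP to B3LYP/6-31G(d)//B3LYP-D3(BJ)/def2-SVP moves the barrier, counted from the minimum at the reactant end of the path, by 1.0 kcal/mol, which counts as about the same. Next, in electronic energy in the gas phase, the change from B3LYP-D3(BJ)/def2-SVP to PBE0-D3(BJ)/def2-TZVP//B3LYP-D3(BJ)/def2-SVP moves the barrier, counted from the minimum at the reactant end of the path, by 0.0 kcal/mol, which counts as about the same. Then, in electronic energy in the gas phase, the change from B3LYP-D3(BJ)/def2-SVP to ωB97X-D/def2-SVP//B3LYP-D3(BJ)/def2-SVP raises the barrier, counted from the minimum at the reactant end of the path, by 2.9 kcal/mol.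

Where does the step lead? The closure has a -29.7 kcal/mol reaction energy in electronic energy between the minima at the two ends of the path at B3LYP-D3(BJ)/def2-SVP in the gas phase. It also has a -30.0 kcal/mol reaction energy in electronic energy between the minima at the two ends of the path at ωB97M-V/def2-TZVP//B3LYP-D3(BJ)/def2-SVP in the gas phase.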